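What sits on the reacting atoms? To name the two molecules: partner A is `N#CC[N:3]=[N+:8]=[N-:4]`, which bears N3, N4 and N8, and partner B is `[CH2:2]=[CH:7]N(C)C`, which bears C2 and C7. In the azide chain N3 carries a cyanomethyl group, N8 is the central nitrogen with the formal positive charge, and N4 is the free end with the formal negative charge. In the alkene C7 bears the dimethylamino group, while C2 is an unsubstituted methylene end.

Which bonds have to change? The product `CN(C)[C@H:7]1[CH2:2][N:4]=[N:8][N:3]1CC#N` is a five-membered ring. To make it, N3-C7 forms and N4-C2 forms. The bond C7-C2 drops to a single bond, and the azide chain is redrawn so that the only double bond left in the ring lies between N8 and N4.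

What would one expect from the drawing alone? The forecaster reasoned that the amino group on C7 pushes electron density onto C2 and makes it the nucleophilic end of the alkene. It reasoned that the cyanomethyl group makes the azide a better taker of electrons, and that the accepting orbital is largest at N4. The pairing of C2 with N4 should therefore carry the main stabilisation. The bond between the two substituted atoms was expected to stay long at the saddle point. The forecaster thought that such a matched pair of partners would face a barrier that is not hard to cross.

How long are the two new bonds at the saddle point? In the optimised structure, N4-C2 at the transition state, 1.99 Å, is shorter than N3-C7, 2.54 Å. For the bond at the methylene end, the blind forecast of 2.02 Å for N4-C2 at the transition state is 0.03 Å longer than the calculated value and counts as a hit. The forecast of 2.50 Å for N3-C7 is 0.04 Å shorter than the calculated value and counts as a hit.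

How far has each bond come? A word on the measures: the charges are IAO charges and the bond orders are of Wiberg's kind, in the IAO basis, at B3LYP-D3(BJ)/def2-SVP. By that count N4-C2 has made 46% of its change in bond order at the transition state, whereas N3-C7 has made 14% of its change in bond order. Followed from the saddle point to both ends, along the path N3-C7 lags behind N4-C2. On the question of which bond is in front, the blind forecast that N4-C2 would be further along than N3-C7 at the transition state holds: N4-C2 is further along than N3-C7 at the transition state.

Which partner gives electrons? The orbitals speak to this: the gap from the HOMO of partner A to the LUMO of partner B at B3LYP-D3(BJ)/def2-SVP, 9.0 eV, is larger than the gap from the HOMO of partner B to the LUMO of partner A at B3LYP-D3(BJ)/def2-SVP, 3.7 eV. In the charges, partner B has given up 0.35 e of charge at the transition state.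

How high is the climb? The convention comes now: unless something else is named, an energy here is an enthalpy at ωB97X-D/def2-TZVP on geometries from B3LYP-D3(BJ)/def2-SVP in the gas phase, and a barrier is counted from the complex of the two partners. The calculation finds a 15.0 kcal/mol barrier in enthalpy above the complex of the two partners at ωB97X-D/def2-TZVP//B3LYP-D3(BJ)/def2-SVP in the gas phase. Set against that number, the blind forecast of 12.0 kcal/mol for the barrier in enthalpy above the complex of the two partners at ωB97X-D/def2-TZVP//B3LYP-D3(BJ)/def2-SVP in the gas phase lies 3.0 kcal/mol under the calculated value.

Where does the step end? The ring closure finishes with a -22.1 kcal/mol reaction energy in enthalpy between the minima at the two ends of the path at ωB97X-D/def2-TZVP//B3LYP-D3(BJ)/def2-SVP in the gas phase.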